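Notes to self on this step. Start with what is drawn. In `Cl[c:7]1[cH:3][cH:1][cH:4]o1` the chlorine sits on C7, the ring oxygen links C7 to C4, and C4 carries a hydrogen. In `[O:8]=[CH:6]CC(F)F` the aldehyde carbon C6 carries a hydrogen and a chain ending in two fluorines, and O8 is the carbonyl oxygen. The reaction as drawn is `Cl[c:7]1o[cH:4][cH:1][cH:3]1.FC(F)C[CH:6]=[O:8]>>FC(F)C[C@H:6]1[C@:7]2(Cl)O[C@@H:4]([CH:1]=[CH:3]2)[O:8]1`. As drawn, from left to right, this step is a hetero-Diels-Alder reaction of a diene with a heterodienophile. C7-C6 forms and C4-O8 forms. C6-O8 drops to a single bond, C7-C3 and C1-C4 drop to single bonds, and C3-C1 rises to a double bond. The reacting atoms make a ring of six atoms at the transition state, and the approach is endo.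

The forecaster reasoned that the furan ring would have to give up its stabilisation on the way to the saddle point. The forecaster thought the plain aldehyde a weak partner for that ring. The difluoro end of the chain should make the carbonyl carbon only somewhat more electrophilic. Both costs should push the barrier up. The forecaster reasoned that the two new bonds would have to pay for one carbonyl pi bond and the lost ring stabilisation. The product should then sit below the separated molecules, and the forecaster expected the bridged bicycle to limit that gain.

Unless something else is named, barriers are counted from the separated molecules and given in electronic energy, in the gas phase, at ωB97M-V/def2-TZVP//B3LYP-D3(BJ)/def2-SVP. The calculation arrives at a barrier of 22.9 kcal/mol at ωB97M-V/def2-TZVP//B3LYP-D3(BJ)/def2-SVP in the gas phase, in electronic energy, above the separated molecules. The blind forecast of 27.0 kcal/mol for the barrier in electronic energy above the separated molecules at ωB97M-V/def2-TZVP//B3LYP-D3(BJ)/def2-SVP in the gas phase turned out 4.1 kcal/mol too high.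

Now the kinds of energy, one at a time. First stop on the ladder is a barrier of 24.8 kcal/mol at ωB97M-V/def2-TZVP//B3LYP-D3(BJ)/def2-SVP in the gas phase, in electronic energy with zero-point energy, above the separated molecules. Then comes a barrier of 23.8 kcal/mol at ωB97M-V/def2-TZVP//B3LYP-D3(BJ)/def2-SVP in the gas phase, in enthalpy, above the separated molecules. The free energy of activation is the difference in Gibbs free energy between the saddle point and the reactants at a given temperature and standard state, the quantity that enters a rate expression. The harmonic treatment gives a barrier of 38.5 kcal/mol at ωB97M-V/def2-TZVP//B3LYP-D3(BJ)/def2-SVP in the gas phase, in free energy (harmonic, 1 atm), above the separated molecules. Treating the low modes after Grimme gives a barrier of 39.0 kcal/mol at ωB97M-V/def2-TZVP//B3LYP-D3(BJ)/def2-SVP in the gas phase, in free energy (low modes after Grimme, 1 atm), above the separated molecules. The harmonic value at the other standard state is a barrier of 36.6 kcal/mol at ωB97M-V/def2-TZVP//B3LYP-D3(BJ)/def2-SVP in the gas phase, in free energy (harmonic, 1 M), above the separated molecules. Its low-mode partner is a barrier of 37.1 kcal/mol at ωB97M-V/def2-TZVP//B3LYP-D3(BJ)/def2-SVP in the gas phase, in free energy (low modes after Grimme, 1 M), above the separated molecules.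

On to method and basis. Keeping the structures of the saddle point and of the minima on both sides as B3LYP-D3(BJ)/def2-SVP gave them, the barrier in electronic energy above the separated molecules in the gas phase is 19.9 kcal/mol at B3LYP-D3(BJ)/def2-SVP, 24.9 kcal/mol at B3LYP-D3(BJ)/def2-TZVP, 19.9 kcal/mol at M06-2X/6-31G(d), 24.5 kcal/mol at M06-2X/def2-TZVP and 22.9 kcal/mol at ωB97M-V/def2-TZVP. Taking them one by one, set against B3LYP-D3(BJ)/def2-SVP, B3LYP-D3(BJ)/def2-TZVP//B3LYP-D3(BJ)/def2-SVP raises the barrier, counted from the separated molecules, by 5.0 kcal/mol; both barriers are in electronic energy in the gas phase. Next, set against B3LYP-D3(BJ)/def2-SVP, M06-2X/6-31G(d)//B3LYP-D3(BJ)/def2-SVP moves the barrier, counted from the separated molecules, by 0.0 kcal/mol: the two values count as about the same; both barriers are in electronic energy in the gas phase. Last of these, set against B3LYP-D3(BJ)/def2-SVP, M06-2X/def2-TZVP//B3LYP-D3(BJ)/def2-SVP raises the barrier, counted from the separated molecules, by 4.6 kcal/mol; both barriers are in electronic energy in the gas phase.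

Continuum solvent comes at the end of this list. The barrier, counted from the separated molecules, rises by 1.9 kcal/mol on the way from the gas phase into a conductor-like polarizable continuum model of acetonitrile, at B3LYP-D3(BJ)/def2-SVP, in electronic energy. Switching the model, the barrier, counted from the separated molecules, rises by 1.7 kcal/mol on the way from the gas phase into the SMD (solvation model based on density) continuum model of acetonitrile, at B3LYP-D3(BJ)/def2-SVP, in electronic energy. For the other solvent, the barrier, counted from the separated molecules, moves by 1.0 kcal/mol on the way from the gas phase into the SMD (solvation model based on density) continuum model of toluene, at B3LYP-D3(BJ)/def2-SVP, in electronic energy: the two values count as about the same.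

Where the step leads is the remaining question. The step ends on a 4.4 kcal/mol reaction energy at ωB97M-V/def2-TZVP//B3LYP-D3(BJ)/def2-SVP in the gas phase, in electronic energy, between the minima at the two ends of the path. The geometry's own level has a 10.7 kcal/mol reaction energy at B3LYP-D3(BJ)/def2-SVP in the gas phase, in electronic energy, between the minima at the two ends of the path. The separate molecules show a -2.9 kcal/mol reaction energy at ωB97M-V/def2-TZVP//B3LYP-D3(BJ)/def2-SVP in the gas phase, in electronic energy, between the separate, relaxed molecules of the two sides. The blind forecast of -7.0 kcal/mol for the reaction energy in electronic energy between the separate, relaxed molecules of the two sides at ωB97M-V/def2-TZVP//B3LYP-D3(BJ)/def2-SVP in the gas phase turned out 4.1 kcal/mol too low.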